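`CC(=O)[CH:6]=[N+:7]=[N-:9].C[CH:1]=[S:4]`

Which ring do the bonds change in? It is made of five atoms, C6, N7, N9, C1 and S4, in `CC(=O)[CH:6]=[N+:7]=[N-:9].C[CH:1]=[S:4]>>CC(=O)[C@H:6]1[N:7]=[N:9][C@@H:1](C)[S:4]1`.

The step drawn here, read from left to right, is a 1,3-dipolar cycloaddition of a diazo compound to a thiocarbonyl group.

What are the two molecules on the left? `CC(=O)[CH:6]=[N+:7]=[N-:9]` is the diazo compound: C6 is joined by a double bond to N7, and N7 is joined to the end nitrogen N9, with a positive formal charge on N7 and a negative one on N9. C6 also carries an acetyl group. `C[CH:1]=[S:4]` is the thiocarbonyl partner: S4 is joined to C1 by a double bond, and C1 carries a methyl group.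

What stands on the right? One molecule, `CC(=O)[C@H:6]1[N:7]=[N:9][C@@H:1](C)[S:4]1`, with no formal charges as drawn: a five-membered ring holding one sulfur and two nitrogens, with stereocentres at C6 and C1.

Which bonds are new? C6-S4 forms, joining the diazo carbon to the sulfur. N9-C1 forms, joining the end nitrogen to the thiocarbonyl carbon.

Which bonds are gone? No pair of atoms comes apart. C6-N7 drops to a single bond, and S4-C1 drops to a single bond.

In this class two molecules become one; both reaction energies are taken between the separate, relaxed molecules of the two sides, the reactant side's energy being taken off the product side's; the geometries, the harmonic frequencies and the energies all come from one level, B3LYP-D3(BJ)/def2-SVP in the gas phase; 298.15 K, every species an ideal gas at 1 atm.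

In electronic energy the reaction energy is -23.7 kcal/mol, in free energy -6.2 kcal/mol: this step's correction comes to +17.5 kcal/mol.

Two molecules end as one, so free motion has turned into vibration: the entropy term alone comes to +14.7 kcal/mol; zero-point energy and thermal enthalpy make up the other +2.8 kcal/mol of the correction.

Leaving the class aside and counting all 22,021 computed steps in which two molecules become one, none larger than 28 non-hydrogen atoms, the median correction is +18.1 kcal/mol, four in five from +16.1 kcal/mol to +19.7 kcal/mol; for a step whose class is not counted, that gives: electronic reaction energy plus 18.1 kcal/mol, margin 2.0 kcal/mol. That margin comes from the classes counted, most of them cycloadditions, and does not hold for every class: many steps that join two molecules add only about 15 kcal/mol.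

Narrowed to this class (71 counted steps) the median correction is +17.6 kcal/mol and four in five fall between +16.5 kcal/mol and +18.5 kcal/mol; this step lies inside that range.

The finer rule puts the reaction energy in free energy of a further step of the class at its electronic reaction energy plus 17.6 kcal/mol, margin 1.1 kcal/mol (how far that range reaches from its median); a margin here is on the correction alone, not on the reaction energy's own accuracy.

On this step, by the count of molecules alone, -23.7 kcal/mol plus 18.1 kcal/mol gives -5.6 kcal/mol, 0.6 kcal/mol from the computed -6.2 kcal/mol: inside the count's margin of 2.0 kcal/mol.

Worked with the class's median, -23.7 kcal/mol plus 17.6 kcal/mol comes to -6.1 kcal/mol, 0.1 kcal/mol from the computed -6.2 kcal/mol, inside the class's margin of 1.1 kcal/mol; the nearer estimate is the class's.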